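Start with the nitrone as drawn, `C/[N+:3]([O-:8])=[CH:6]/C1CC1`. N3 carries a methyl group and the formal positive charge, and it is bonded to O8, which carries the formal negative charge. C6, the carbon end, is double-bonded to N3 and carries the cyclopropyl group and one hydrogen. The partner is the alkyne `FC[C:1]#[CH:7]`. C1 carries the fluoromethyl group, and C7 carries a hydrogen and nothing else. So the reacting ends are O8 and C6 on one molecule, C1 and C7 on the other.

Each end of the nitrone has to find one alkyne carbon, which leaves two ways to pair them. One pairing, drawn out, is `C/[N+:3]([O-:8])=[CH:6]/C1CC1.FC[C:1]#[CH:7]>>C[N:3]1[O:8][C:1](CF)=[CH:7][C@@H:6]1C1CC1`: C6-C7 forms and O8-C1 forms. This is the substituted carbon at oxygen path. The other is `C/[N+:3]([O-:8])=[CH:6]/C1CC1.FC[C:1]#[CH:7]>>C[N:3]1[O:8][CH:7]=[C:1](CF)[C@@H:6]1C1CC1`: C6-C1 forms and O8-C7 forms. This is the substituted carbon at carbon path. Either way the product has a five-membered ring made of N3, O8, C6 and the two former alkyne carbons, with the cyclopropyl group still on C6. As drawn, C6-N3 becomes a single bond and the triple bond between C1 and C7 becomes a double bond on both paths. What differs is where the fluoromethyl group ends up: on the ring carbon bonded to O8, or on the ring carbon bonded to C6.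

The forecaster reasoned that the fluoromethyl group would polarise the triple bond only weakly. It judged that the alkyne would behave as a nearly neutral partner with one substituted end and one bare end. The forecaster argued that the nitrone oxygen would prefer the substituted carbon C1, leaving C6 to bond to the bare carbon C7. It also thought that C1 beside the cyclopropyl-bearing C6 would be the worse arrangement for the forming carbon-carbon bond, and that the oxygen end would accept a substituted partner easily. The forecaster expected that the substituted carbon at oxygen path would have the lower barrier.

The setting, unless another is named: electronic energy, ωB97M-V/def2-TZVP//B3LYP-D3(BJ)/def2-SVP, the gas phase, with a barrier measured from the separated molecules. As to the two barriers, the blind forecast that the substituted carbon at oxygen path would have the lower barrier does not hold: the barrier in electronic energy above the separated molecules at ωB97M-V/def2-TZVP//B3LYP-D3(BJ)/def2-SVP in the gas phase on the substituted carbon at oxygen path, 10.1 kcal/mol, and that on the substituted carbon at carbon path, 9.5 kcal/mol, are about the same. Put as a gap, the barrier in electronic energy above the separated molecules at ωB97M-V/def2-TZVP//B3LYP-D3(BJ)/def2-SVP in the gas phase of the substituted carbon at carbon path and that of the substituted carbon at oxygen path lie 0.6 kcal/mol apart, which counts as about the same. The substituted carbon at carbon path and the substituted carbon at oxygen path lie too close to name a winner.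

Next, the structures at the top of each path. By bond order is meant the Wiberg bond order in the IAO basis, by charge the IAO charge, at B3LYP-D3(BJ)/def2-SVP. On both paths the reacting atoms form a ring of five atoms at the transition state. The transition state is early in both paths. How far apart are the reacting ends? For the pairing of O8 with C1, the optimised structure has lengths of 2.15 Å for C6-C7 and 2.15 Å for O8-C1 at the transition state of the substituted carbon at oxygen path. For the pairing of O8 with C7, the calculation has lengths of 2.27 Å for C6-C1 and 2.02 Å for O8-C7 at the transition state of the substituted carbon at carbon path. On how far those two bonds have come, at the transition state of the substituted carbon at carbon path, O8-C7 and C6-C1 are about equally far along.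

Where does the charge sit at these two saddle points? Note to self: read the same atom across both paths. For the carbon end of the nitrone, the charge on C6 at the transition state of the substituted carbon at oxygen path, -0.02 e, and that at the transition state of the substituted carbon at carbon path, -0.01 e, are about the same. The oxygen end carries -0.45 e on O8 at the transition state of the substituted carbon at oxygen path, set beside -0.43 e on O8 at the transition state of the substituted carbon at carbon path. The alkyne carbons carry -0.26 e on C7 at the transition state of the substituted carbon at oxygen path and 0.00 e on C1. Across the fork they carry -0.14 e on C1 at the transition state of the substituted carbon at carbon path and -0.14 e on C7.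

What about the two products? Here the reaction energy in electronic energy between the separate, relaxed molecules of the two sides at ωB97M-V/def2-TZVP//B3LYP-D3(BJ)/def2-SVP in the gas phase on the substituted carbon at oxygen path, -52.2 kcal/mol, and that on the substituted carbon at carbon path, -52.1 kcal/mol, are about the same.

Going back to the level of the geometries, the barrier in electronic energy above the separated molecules at B3LYP-D3(BJ)/def2-SVP in the gas phase on the substituted carbon at oxygen path, 5.4 kcal/mol, is higher than that on the substituted carbon at carbon path, 3.8 kcal/mol.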